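The bonds to be made and broken are named by the atom labels of the reaction as drawn: `C[N+:9](C)([C@@H:7](c1ccc(Br)cc1)[CH:1]=[CH2:8])[O-:5]>>C[N:9](C)[O:5][CH2:8]/[CH:1]=[CH:7]\c1ccc(Br)cc1`. As drawn, from left to right, this step is a [2,3]-Meisenheimer rearrangement of an allylic amine oxide. The bond to be made is C8-O5, and the bond to be broken is C7-N9. The reactant is a neutral molecule that carries two formal charges: N9 bears the positive charge and O5 the negative one. N9 has four substituents: two methyl groups, O5 and C7. O5 is bonded to N9 alone. C7 is a stereocentre as drawn, and it bears one hydrogen, a para-bromophenyl group, N9 and C1. C1 carries one hydrogen and is joined by a double bond to C8, the methylene end of the allyl unit. The reacting atoms form one chain, O5, N9, C7, C1, C8, and the new bond joins the two ends of that chain. The bromine stands para to C7 on its benzene ring, and this ring and the two methyl groups appear unchanged on both sides of the arrow. C7-N9 breaks, and C8-O5 forms. C1-C7 rises to a double bond, and C8-C1 drops to a single bond. In the product, O5 links N9 to C8, and both formal charges are gone. C8 is now a methylene group between O5 and C1. C7 bears one hydrogen and the para-bromophenyl group and is no longer a stereocentre. The new double bond is drawn cis, with C8 and the para-bromophenyl group on the same side. Counted from the reactant at its lowest located minimum; in this class one molecule passes through the saddle point; all at B3LYP-D3(BJ)/def2-SVP in the gas phase, the geometries and harmonic frequencies too. Vibrations keep half a quantum each even at absolute zero: the zero-point energy; its change on the way to the saddle point goes into the barrier. The barrier goes from 11.1 kcal/mol in electronic energy to 10.3 kcal/mol with zero-point energy: by -0.8 kcal/mol. Four in five of 33 counted reactions of the class show a correction from -1.7 kcal/mol to -0.9 kcal/mol, median -1.5 kcal/mol. For a further reaction of the class: its electronic barrier less 1.5 kcal/mol, margin 0.6 kcal/mol: enough in at least four of five counted reactions. For this reaction the median correction gives 9.6 kcal/mol, the computed barrier 10.3 kcal/mol: a gap of 0.7 kcal/mol, outside the margin. With the geometries unchanged, a better level, ωB97M-V/def2-TZVP, gives this step an electronic barrier of 22.7 kcal/mol.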